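In `COC(=O)C[C:5]#[N+:9][S-:6]` the chain of C5, N9 and S6 has a carbon at one end and a sulfur at the other. C5 carries a methylene group that bears the methyl ester, N9 has the formal positive charge and S6 has the formal negative charge. The partner `N#CC[CH:2]=[CH2:8]` has a double bond between C2 and C8: C2 carries the cyanomethyl group, and C8 is an unsubstituted terminal methylene. Both ends of the chain must bond to the alkene, and the two molecules can be joined in two ways. In `COC(=O)C[C:5]#[N+:9][S-:6].N#CC[CH:2]=[CH2:8]>>COC(=O)C[C:5]1=[N:9][S:6][C@@H:2](CC#N)[CH2:8]1`, C5-C8 forms and S6-C2 forms, placing the substituted carbon at sulfur in `COC(=O)CC1=NS[C@@H](CC#N)C1`. In `COC(=O)C[C:5]#[N+:9][S-:6].N#CC[CH:2]=[CH2:8]>>COC(=O)C[C:5]1=[N:9][S:6][CH2:8][C@@H:2]1CC#N`, C5-C2 forms and S6-C8 forms, placing the substituted carbon at carbon in `COC(=O)CC1=NSC[C@@H]1CC#N`. Each product is a five-membered ring with sulfur and nitrogen side by side.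

From the structures one would expect the frontier orbital coefficient of the alkene to be largest on the unsubstituted carbon C8. The forecaster reasoned that C5 would be the more reactive, more tightly localized end and would pair with C8. The forecaster argued that the softer, more diffuse sulfur would then close onto the substituted carbon C2. The forecaster thought that a long bond to a large, polarizable sulfur would tolerate a substituted partner better than the compact C5 would. The forecaster reasoned that a substituted carbon next to C5 would force the ester arm and the cyanomethyl arm into the same region of the forming ring. The forecaster judged that the unconjugated cyanomethyl group would do little to redirect the orbital polarization. The forecaster expected that the path with the substituted carbon at sulfur would have the lower barrier, and it guessed a figure for the gap.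

Barriers are counted from the separated molecules; unless something else is named they are given in electronic energy, in the gas phase, at ωB97M-V/def2-TZVP//B3LYP-D3(BJ)/def2-SVP. The blind forecast that the substituted carbon at sulfur path would have the lower barrier holds: the barrier in electronic energy above the separated molecules at ωB97M-V/def2-TZVP//B3LYP-D3(BJ)/def2-SVP in the gas phase on the substituted carbon at carbon path, 7.4 kcal/mol, is higher than that on the substituted carbon at sulfur path, 4.5 kcal/mol. As for the size of that difference, the blind forecast of 2.0 kcal/mol for the gap by which the substituted carbon at sulfur path would lie below the other, both barriers taken in electronic energy above the separated molecules at ωB97M-V/def2-TZVP//B3LYP-D3(BJ)/def2-SVP in the gas phase, came out 0.9 kcal/mol too small, which counts as a hit. In the calculation, the barrier in electronic energy above the separated molecules at ωB97M-V/def2-TZVP//B3LYP-D3(BJ)/def2-SVP in the gas phase of the substituted carbon at sulfur path lies 2.9 kcal/mol below that of the substituted carbon at carbon path, and the substituted carbon at sulfur path is favoured over the substituted carbon at carbon path, of the paths computed.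

What do the two saddle points look like? The geometries come next, and the bond orders are of Wiberg's kind, in the IAO basis, at B3LYP-D3(BJ)/def2-SVP. With the substituted carbon at sulfur, the optimised structure has 2.21 Å for C5-C8 and 2.80 Å for S6-C2 at the transition state of the substituted carbon at sulfur path. With the substituted carbon at carbon, the saddle point has 2.29 Å for C5-C2 and 2.69 Å for S6-C8 at the transition state of the substituted carbon at carbon path. On this second path, at the transition state of the substituted carbon at carbon path, S6-C8 and C5-C2 are about equally far along. Turning to bond orders across both paths, the mean share of their change in bond order that the two forming bonds have made at the transition state of the substituted carbon at carbon path, 28%, and that at the transition state of the substituted carbon at sulfur path, 27%, are about the same. The balance between the two forming bonds is given by the synchronicity: the synchronicity at the transition state of the substituted carbon at sulfur path, 0.92, is smaller than that at the transition state of the substituted carbon at carbon path, 0.98. The transition state is early in both paths. For the two rings as products, the reaction energy in electronic energy between the separate, relaxed molecules of the two sides at ωB97M-V/def2-TZVP//B3LYP-D3(BJ)/def2-SVP in the gas phase on the substituted carbon at sulfur path, -56.6 kcal/mol, is lower than that on the substituted carbon at carbon path, -55.2 kcal/mol. A second pair of barriers closes the comparison: the barrier in electronic energy above the separated molecules at B3LYP-D3(BJ)/def2-SVP in the gas phase on the substituted carbon at carbon path, 1.2 kcal/mol, is higher than that on the substituted carbon at sulfur path, -1.6 kcal/mol.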